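Look first at what sits on the atoms that will react. In `CC[CH:2]=[N+:6]=[N-:8]` the carbon C2 carries an ethyl group and a hydrogen, and it is joined to N6, with N8 at the end of the chain. In `C[C:4]#[C:1]c1ccco1` the triple bond has a methyl group on C4 and a furan ring on C1. The product is `CC[C@@H:2]1[N:6]=[N:8][C:1](c2ccco2)=[C:4]1C`, and it holds a five-membered ring. Two bonds must form: C2-C4 and N8-C1. C2-N6 drops to a single bond, and C4-C1 drops to a double bond. The step drawn here, read from left to right, is a 1,3-dipolar cycloaddition of a diazo compound to an alkyne.

What barrier would you expect from the drawing alone? The forecaster reasoned that a diazo carbon with an alkyl group should react with fair ease. The forecaster judged that the furan ring would polarise the alkyne only weakly, and that the methyl group on C4 and the ethyl group on C2 would add some cost. And the energy of the whole step? The forecaster reasoned that the diazo group would be a high-energy starting point, and that the step should release energy. Conjugation of the new ring double bond with the furan ring was expected to help.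

Now to the calculation. What follows is electronic energy at ωB97M-V/def2-TZVP on geometries from B3LYP-D3(BJ)/def2-SVP in the gas phase, with each barrier counted from the separated molecules, wherever nothing else is named. How high is the climb? The calculation gives a barrier that comes to 15.3 kcal/mol above the separated molecules, in electronic energy at ωB97M-V/def2-TZVP//B3LYP-D3(BJ)/def2-SVP in the gas phase. The blind forecast of 16.0 kcal/mol for the barrier in electronic energy above the separated molecules at ωB97M-V/def2-TZVP//B3LYP-D3(BJ)/def2-SVP in the gas phase came out 0.7 kcal/mol too high, which counts as a hit.

Where do you start counting? The two partners can also sit together in a complex, and from that minimum you get a barrier that comes to 19.0 kcal/mol above the complex of the two partners, in electronic energy at ωB97M-V/def2-TZVP//B3LYP-D3(BJ)/def2-SVP in the gas phase. Counted from the complex of the two partners the barrier in electronic energy at B3LYP-D3(BJ)/def2-SVP in the gas phase is 4.8 kcal/mol higher than counted from the separated molecules. The depth of the complex is no sharp number here: in a double-zeta basis close partners borrow each other's basis functions, and that lowers both the complex and the transition state by a few kcal/mol against the separated molecules.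

Now keep the geometries and change the method. What happens to the count from the separated molecules? The barrier in electronic energy above the separated molecules in the gas phase, always with the saddle point and the minima on both sides as optimised at B3LYP-D3(BJ)/def2-SVP, comes to 12.2 kcal/mol at B3LYP-D3(BJ)/def2-SVP, 10.9 kcal/mol at B3LYP-D3(BJ)/6-31G(d), 14.7 kcal/mol at B3LYP-D3(BJ)/def2-TZVP, 13.7 kcal/mol at PBE0-D3(BJ)/def2-TZVP and 15.3 kcal/mol at ωB97M-V/def2-TZVP. Take the changes one at a time. From B3LYP-D3(BJ)/def2-SVP to B3LYP-D3(BJ)/6-31G(d)//B3LYP-D3(BJ)/def2-SVP the barrier, counted from the separated molecules, falls by 1.3 kcal/mol; both barriers are in electronic energy in the gas phase. Next, from B3LYP-D3(BJ)/def2-SVP to B3LYP-D3(BJ)/def2-TZVP//B3LYP-D3(BJ)/def2-SVP the barrier, counted from the separated molecules, rises by 2.5 kcal/mol; both barriers are in electronic energy in the gas phase. With a change of functional, from B3LYP-D3(BJ)/def2-SVP to PBE0-D3(BJ)/def2-TZVP//B3LYP-D3(BJ)/def2-SVP the barrier, counted from the separated molecules, rises by 1.5 kcal/mol; both barriers are in electronic energy in the gas phase.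

Last, what does a surrounding continuum do? Two solvents come in, each with two models. At B3LYP-D3(BJ)/def2-SVP, in electronic energy, a conductor-like polarizable continuum model of acetonitrile in place of the gas phase moves the barrier, counted from the separated molecules, by 0.2 kcal/mol: the two values count as about the same. Likewise, at B3LYP-D3(BJ)/def2-SVP, in electronic energy, the SMD (solvation model based on density) continuum model of acetonitrile in place of the gas phase moves the barrier, counted from the separated molecules, by 0.2 kcal/mol: the two values count as about the same. At B3LYP-D3(BJ)/def2-SVP, in electronic energy, a conductor-like polarizable continuum model of toluene in place of the gas phase moves the barrier, counted from the separated molecules, by 0.2 kcal/mol: the two values count as about the same. And at B3LYP-D3(BJ)/def2-SVP, in electronic energy, the SMD (solvation model based on density) continuum model of toluene in place of the gas phase moves the barrier, counted from the separated molecules, by 0.8 kcal/mol: the two values count as about the same.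

Where does the step lead? The geometry level gives a reaction energy that comes to -49.5 kcal/mol between the minima at the two ends of the path, in electronic energy at B3LYP-D3(BJ)/def2-SVP in the gas phase. The path shows a reaction energy that comes to -54.0 kcal/mol between the minima at the two ends of the path, in electronic energy at ωB97M-V/def2-TZVP//B3LYP-D3(BJ)/def2-SVP in the gas phase. The two sides show a reaction energy that comes to -59.8 kcal/mol between the separate, relaxed molecules of the two sides, in electronic energy at ωB97M-V/def2-TZVP//B3LYP-D3(BJ)/def2-SVP in the gas phase. The blind forecast of -50.0 kcal/mol for the reaction energy in electronic energy between the separate, relaxed molecules of the two sides at ωB97M-V/def2-TZVP//B3LYP-D3(BJ)/def2-SVP in the gas phase came out 9.8 kcal/mol too high.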